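`O=CC[N:6]1CCCC1.[CH3:4][F:2]`

N6-C4 has to be made and C4-F2 has to be broken in `O=CC[N:6]1CCCC1.[CH3:4][F:2]>>O=CC[N+:6]1([CH3:4])CCCC1.[F-:2]`. As drawn, from left to right, this step is a Menshutkin reaction (an amine with an alkyl halide). Take nothing on trust, then, and read the drawing atom by atom. The amine on the left holds a five-membered ring of one nitrogen and four carbons. That nitrogen is N6, and it also carries a two-carbon side chain ending in a carbon-oxygen double bond. The side chain looks the same on both sides of the arrow. C4 is the carbon of a methyl group, and on the left its one heavy neighbour is F2. On the right C4 is bonded to N6, which then has four carbon neighbours and a formal positive charge, and F2 stands alone as fluoride with a formal negative charge. Two neutral molecules go in; a cation and an anion come out.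

Distances and energies have to come from the calculation. Here the level is B3LYP-D3(BJ)/ma-def2-SVP (with p functions on hydrogen) in a conductor-like polarizable continuum model of acetonitrile and the energies are given in electronic energy, unless something else is named; a barrier is counted from the complex of the two partners; the geometries were optimised in that medium too. For all that comes, by bond order is meant the Wiberg bond order in the IAO basis, by charge the IAO charge. What do N6-C4 and C4-F2 measure at a point near the start of the stretch in which they change? 6% into the stretch of the path in which the bonds change, the electronic energy at B3LYP-D3(BJ)/ma-def2-SVP (with p functions on hydrogen) in a conductor-like polarizable continuum model of acetonitrile stands at 6.2 kcal/mol above the complex of the two partners; N6-C4 is 2.40 Å long (bond order 0.09), C4-F2 is 1.47 Å long (0.77).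

Two labels matter from here on, N6 and F2, with C4 between them. Where along that stretch does the transition state lie? The transition state lies at 48% of the stretch of the path in which the bonds change. And how high is the barrier at that place? The calculation gives a barrier in electronic energy above the complex of the two partners at B3LYP-D3(BJ)/ma-def2-SVP (with p functions on hydrogen) in a conductor-like polarizable continuum model of acetonitrile that comes to 18.3 kcal/mol. Beside it stands a barrier in electronic energy above the complex of the two partners at ωB97M-V/def2-TZVP//B3LYP-D3(BJ)/ma-def2-SVP (with p functions on hydrogen) in a conductor-like polarizable continuum model of acetonitrile that comes to 23.2 kcal/mol. How far have the bond changes come there? Judged by how far the bond changes have come, the transition state is central. The path runs in one stage.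

And at the next point, with C4 between N6 and F2, what do N6-C4 and C4-F2 measure? 50% into the stretch of the path in which the bonds change, the electronic energy at B3LYP-D3(BJ)/ma-def2-SVP (with p functions on hydrogen) in a conductor-like polarizable continuum model of acetonitrile stands at 18.2 kcal/mol above the complex of the two partners; N6-C4 is 2.01 Å long (bond order 0.45), C4-F2 is 1.87 Å long (0.38). The point at 50% of that stretch is not the path's end: its energy stands 25.7 kcal/mol above the minimum at the product end of the path. The step has a -7.5 kcal/mol reaction energy in electronic energy between the minima at the two ends of the path at B3LYP-D3(BJ)/ma-def2-SVP (with p functions on hydrogen) in a conductor-like polarizable continuum model of acetonitrile.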